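The forecaster could see the structures, the bonds that change, the level, the medium and the question asked; it could see no number of the calculation. The step in view is `Fc1cccc([N:8]=[N+:5]=[N-:7])c1.C[Se][CH:6]=[CH2:9]>>C[Se][C@@H:6]1[N:7]=[N:5][N:8](c2cccc(F)c2)[CH2:9]1`. The step drawn here, read from left to right, is a 1,3-dipolar cycloaddition of an azide to an alkene. Partner A is `[N-:7]=[N+:5]=[N:8]c1cccc(F)c1`, which bears N5, N7 and N8, and partner B is `[CH2:9]=[CH:6][Se]C`, which bears C6 and C9. N5 is the central nitrogen of the azide, N7 is its terminal nitrogen, and N8 bears the aryl ring with its fluorine. C6 carries the methylseleno group, and C9 is the methylene end of the double bond. N8-C9 and N7-C6 form, and a five-membered ring of N5, N7, N8, C9 and C6 closes. N8-N5 and C9-C6 each drop to a single bond.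

The forecaster reasoned that the methylseleno group would raise the occupied frontier orbital of the alkene and place its largest coefficient on C9. It reasoned that the aryl azide would be the electron-poor partner, with N7 as its most electrophilic site. The electronically preferred pairing would then join C9 to N7. The forecaster judged the pairing drawn here to be mismatched, and it inferred that the polarization of the two partners would reinforce no single dominant bond. The barrier should therefore lie somewhat above that of the matched pairing. The bond to N7 was expected to be the more advanced one, so N7-C6 should be the shorter forming bond while N8-C9 should lag. The forecaster concluded that both distances would remain well beyond covalent length and that the transition state would be central.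

The first calculated question is how high the climb to the saddle point is. Unless something else is named, barriers are counted from the separated molecules and given in electronic energy, in the gas phase, at ωB97M-V/def2-TZVP//B3LYP-D3(BJ)/def2-SVP. On the geometries optimised at B3LYP-D3(BJ)/def2-SVP, the saddle point's and those of the minima on both sides, the barrier in electronic energy above the separated molecules in the gas phase comes to 14.9 kcal/mol at B3LYP-D3(BJ)/def2-SVP, 18.4 kcal/mol at B3LYP-D3(BJ)/def2-TZVP, 14.9 kcal/mol at PBE0-D3(BJ)/def2-SVP, 23.3 kcal/mol at ωB97X-D/def2-TZVP and 21.0 kcal/mol at ωB97M-V/def2-TZVP. The blind forecast of 21.0 kcal/mol for the barrier in electronic energy above the separated molecules at ωB97M-V/def2-TZVP//B3LYP-D3(BJ)/def2-SVP in the gas phase proved exactly right, which counts as a hit. For the conversion of the two molecules into the ring, the calculation gives a -31.4 kcal/mol reaction energy in electronic energy between the separate, relaxed molecules of the two sides at ωB97M-V/def2-TZVP//B3LYP-D3(BJ)/def2-SVP in the gas phase.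

The geometry of the saddle point comes next. The optimised structure has an N8-C9 distance of 2.12 Å at the transition state. The forecast of 2.25 Å for N8-C9 proved 0.13 Å too long, which counts as a hit. The second forming bond shows an N7-C6 distance of 2.17 Å. The forecast of 2.10 Å for N7-C6 proved 0.07 Å too short, which counts as a hit. Set side by side, N7-C6 at the transition state, 2.17 Å, is longer than N8-C9, 2.12 Å. The ring of the product has an N8-C9 distance of 1.46 Å at the product end of the path and an N7-C6 distance of 1.47 Å.

Turning to the frontier orbitals, the gap from the HOMO of partner B to the LUMO of partner A at B3LYP-D3(BJ)/def2-SVP, 4.4 eV, is smaller than the gap from the HOMO of partner A to the LUMO of partner B at B3LYP-D3(BJ)/def2-SVP, 6.5 eV. For the electron distribution and the bonds, charges are IAO charges and bond orders are Wiberg bond orders in the IAO basis, at B3LYP-D3(BJ)/def2-SVP. Between the two molecules, partner B has given up 0.08 e of charge at the transition state, and partner A has taken up 0.08 e of charge at the transition state. At the atoms joined by the first new bond, N8 carries a charge of -0.25 e on N8 at the reactant end of the path and then a charge of -0.16 e on N8 at the transition state. C9 carries a charge of -0.31 e on C9 at the reactant end of the path and then a charge of -0.24 e on C9 at the transition state.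

The bond orders of the saddle point complete the account. The two forming bonds stand at a bond order of 0.35 for N8-C9 and a bond order of 0.35 for N7-C6. Within the reacting framework, the same structure has a bond order of 1.38 for N8-N5, a bond order of 1.54 for C9-C6 and a bond order of 2.09 for N7-N5. The path runs in one stage, and along the path N8-C9 and N7-C6 change together. N8-C9 and N7-C6 are about equally far along at the transition state. The two forming bonds have made 35% of their change in bond order on average at the transition state. The blind forecast that the transition state would be central does not hold: the transition state is early.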